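Student: How high is the barrier of this step, and how far does that number differ from one level of theory to another?

Tutor: Start with the groups around the reacting atoms, as the drawing has them: `CS[Si:9]C.C1CC1[SiH3:5]>>CS[Si@@H:9](C)[SiH2:5]C1CC1`. On the left, Si9 has two neighbours, a methyl group and a sulfur atom that carries a second methyl group. In its partner, Si5 carries a three-membered carbon ring, two hydrogens and H5. On the right, Si9 has four neighbours: its methyl group, its sulfur group, Si5 and the former H5. Si5 keeps the ring and the two other hydrogens. Reading the two sides against each other, Si9-Si5 forms, Si9-H5 forms and Si5-H5 breaks. The step drawn here, read from left to right, is an insertion of a silylene into the Si-H bond of a hydrosilane. The silylene in this step bears a group bonded through sulfur on its silicon.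

Now to your question. The saddle point of this step and the minima on both sides were optimised at B3LYP-D3(BJ)/def2-SVP. Every other level below is a single point on those same structures. That leaves three things open. How high is the saddle point above the separated molecules at the level of the optimisation? What happens to that number when the dispersion term is left out? And what happens when the basis set changes?

For what comes next, unless something else is named, an energy here is an electronic energy at B3LYP-D3(BJ)/def2-SVP in the gas phase and a barrier is counted from the separated molecules. The calculation finds a barrier of 7.5 kcal/mol above the separated molecules, in electronic energy at B3LYP-D3(BJ)/def2-SVP in the gas phase. The step as a whole comes with a -38.8 kcal/mol reaction energy between the separate, relaxed molecules of the two sides, in electronic energy at B3LYP-D3(BJ)/def2-SVP in the gas phase.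

Now the dispersion term comes off while the basis set stays. The saddle point then carries a barrier of 14.3 kcal/mol above the separated molecules, in electronic energy at B3LYP/def2-SVP//B3LYP-D3(BJ)/def2-SVP in the gas phase. The step as a whole now shows a -31.9 kcal/mol reaction energy between the separate, relaxed molecules of the two sides, in electronic energy at B3LYP/def2-SVP//B3LYP-D3(BJ)/def2-SVP in the gas phase. What does the dispersion term do to the barrier at the level of the optimisation? At B3LYP-D3(BJ)/def2-SVP, in electronic energy, the D3(BJ) dispersion term lowers the barrier, counted from the separated molecules, by 6.8 kcal/mol.

Next the dispersion term stays and the basis set changes, on the same structures once more. This single point yields a barrier of 7.2 kcal/mol above the separated molecules, in electronic energy at B3LYP-D3(BJ)/def2-TZVP//B3LYP-D3(BJ)/def2-SVP in the gas phase. For the step as a whole it yields a -37.9 kcal/mol reaction energy between the separate, relaxed molecules of the two sides, in electronic energy at B3LYP-D3(BJ)/def2-TZVP//B3LYP-D3(BJ)/def2-SVP in the gas phase. How large is the shift against the level of the optimisation? Going from B3LYP-D3(BJ)/def2-SVP to B3LYP-D3(BJ)/def2-TZVP//B3LYP-D3(BJ)/def2-SVP, in electronic energy in the gas phase, moves the barrier, counted from the separated molecules, by 0.3 kcal/mol: the two values count as about the same.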